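The question is how high the barrier of the step `CC(N)(C[CH2:2][CH2:9][NH2:3])[C:7](O)=[O:4]>>CC1(N)C[CH2:2][C:7]1(O)[OH:4].[NH:3]=[CH2:9]` stands at each level applied to a single set of optimised structures.

C7 is the carboxyl carbon: it carries the carbonyl oxygen O4 and a hydroxyl group, and its neighbour is a quaternary carbon that also bears a methyl group and an amino group. From that quaternary carbon runs a chain of three carbons, an unlabelled methylene, then C2, then C9. C9 ends the chain and bears the second amino group, whose nitrogen N3 carries H3. In the product C7 is joined to C2, so a four-membered ring closes through C7, the quaternary carbon, the unlabelled methylene and C2. C7 now bears two hydroxyl groups, and N3 leaves with C9 as a small imine. Two bonds form, C2-C7 and O4-H3, and two break, C9-C2 and N3-H3. C9-N3 rises to a double bond, and C7-O4 drops to a single bond. At the saddle point the reacting atoms C2, C7, O4, H3, N3 and C9 form a ring of six atoms.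

The saddle point and the minima on both sides were optimised at B3LYP-D3(BJ)/def2-SVP in the gas phase, and every other level is a single point on those structures. How high is the barrier at the level of the optimisation, what does the reaction energy come to, and how far does each single point shift the barrier?

What follows is electronic energy at B3LYP-D3(BJ)/def2-SVP in the gas phase wherever nothing else is named, with each barrier counted from the minimum at the reactant end of the path. For this step the calculation finds a barrier in electronic energy above the minimum at the reactant end of the path at B3LYP-D3(BJ)/def2-SVP in the gas phase that comes to 80.1 kcal/mol. Beside it stands a reaction energy in electronic energy between the minima at the two ends of the path at B3LYP-D3(BJ)/def2-SVP in the gas phase that comes to 38.1 kcal/mol.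

The single points start from B3LYP/def2-SVP, the same basis set with the dispersion term taken away. With it comes a barrier in electronic energy above the minimum at the reactant end of the path at B3LYP/def2-SVP//B3LYP-D3(BJ)/def2-SVP in the gas phase that comes to 79.9 kcal/mol. The step's two ends are then separated by a reaction energy in electronic energy between the minima at the two ends of the path at B3LYP/def2-SVP//B3LYP-D3(BJ)/def2-SVP in the gas phase that comes to 35.9 kcal/mol. What does the dispersion term do to the barrier? At B3LYP-D3(BJ)/def2-SVP, in electronic energy, the D3(BJ) dispersion term moves the barrier, counted from the minimum at the reactant end of the path, by 0.1 kcal/mol, which counts as about the same.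

Next in line is M06-2X/def2-TZVP. The single point on the same structures yields a barrier in electronic energy above the minimum at the reactant end of the path at M06-2X/def2-TZVP//B3LYP-D3(BJ)/def2-SVP in the gas phase that comes to 84.9 kcal/mol. For the whole step it yields a reaction energy in electronic energy between the minima at the two ends of the path at M06-2X/def2-TZVP//B3LYP-D3(BJ)/def2-SVP in the gas phase that comes to 37.6 kcal/mol. How large is the shift against the level of the optimisation? Going from B3LYP-D3(BJ)/def2-SVP to M06-2X/def2-TZVP//B3LYP-D3(BJ)/def2-SVP, in electronic energy in the gas phase, raises the barrier, counted from the minimum at the reactant end of the path, by 4.8 kcal/mol.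

The remaining level is ωB97M-V/def2-TZVP. Here the calculation has a barrier in electronic energy above the minimum at the reactant end of the path at ωB97M-V/def2-TZVP//B3LYP-D3(BJ)/def2-SVP in the gas phase that comes to 84.9 kcal/mol. The two ends of the step stand apart by a reaction energy in electronic energy between the minima at the two ends of the path at ωB97M-V/def2-TZVP//B3LYP-D3(BJ)/def2-SVP in the gas phase that comes to 37.1 kcal/mol. The shift is then stated in the same way: going from B3LYP-D3(BJ)/def2-SVP to ωB97M-V/def2-TZVP//B3LYP-D3(BJ)/def2-SVP, in electronic energy in the gas phase, raises the barrier, counted from the minimum at the reactant end of the path, by 4.8 kcal/mol.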